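`COC[c:6]1nc[cH:7][n:2][n:3]1.CO[C:5]#[CH:9]`

The bonds to be made are C6-C9 and C7-C5, and the bonds to be broken are C6-N3 and N2-C7, in the step drawn as `COC[c:6]1nc[cH:7][n:2][n:3]1.CO[C:5]#[CH:9]>>COC[c:6]1nc[cH:7][c:5](OC)[cH:9]1.[N:2]#[N:3]`. The six-membered ring of `COC[c:6]1nc[cH:7][n:2][n:3]1` holds three nitrogens, with N2 and N3 as neighbours. N3 is bonded to C6, which carries the methoxymethyl group, and N2 is bonded to C7, which carries a hydrogen. The other way round the ring from C6 to C7 runs through one unlabelled nitrogen and one unlabelled carbon, and these two atoms stay in the ring. In `[CH:9]#[C:5]OC` the triple bond joins C5, which carries the methoxy group, to C9, which carries a hydrogen. The drawn product `COC[c:6]1[cH:9][c:5](OC)[cH:7]cn1` has a six-membered ring with one nitrogen, in which C6 is joined to C9 and C7 to C5. C5 and C9 take the place of N2 and N3 in the ring, and N2 and N3 leave as `N#N`.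

As drawn, from left to right, this step is a Diels-Alder reaction of a triazine or pyridazine with an alkyne in which dinitrogen leaves in the same kinetic step. From the saddle point the path followed at this level leads down to the aromatic ring and dinitrogen and passes the bicyclic adduct's geometry without stopping at a minimum.

For the path that joins these structures, unless something else is named, barriers are counted from the complex of the two partners and given in electronic energy, in the gas phase, at B3LYP-D3(BJ)/def2-SVP. By bond order is meant the Wiberg bond order in the IAO basis.

Where does the transition state lie? 15% of the stretch of the path in which the bonds change lies before the transition state. Early or late is judged here by the bond orders: on average the four forming and breaking bonds have come 19% of their way at the transition state (early under 40%, late over 60%), which makes it early; the place on the way, in per cent of the stretch, is a second measure. The atoms to look at there are the carbon pairs C6 and C9, C7 and C5, along with the ring bonds C6-N3 and N2-C7. 15% into the stretch of the path in which the bonds change, the electronic energy at B3LYP-D3(BJ)/def2-SVP in the gas phase stands at 24.9 kcal/mol above the complex of the two partners; C6-C9 is 2.22 Å long (bond order 0.31), C7-C5 is 2.15 Å long (0.32), C6-N3 is 1.39 Å long (1.22), N2-C7 is 1.38 Å long (1.26).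

How high is the climb to this saddle point? The calculation gives a barrier of 24.9 kcal/mol at B3LYP-D3(BJ)/def2-SVP in the gas phase, in electronic energy, above the complex of the two partners. Beside it stands a barrier of 26.0 kcal/mol at ωB97M-V/def2-TZVP//B3LYP-D3(BJ)/def2-SVP in the gas phase, in electronic energy, above the complex of the two partners.

Do the bonds change together or one after the other? Along the path C6-C9 changes before N2-C7, and along the path C6-N3 lags behind C7-C5. For the new bonds, C6-C9 is half changed at 28% of the stretch of the path in which the bonds change, and C7-C5 is half changed at 26% of that stretch. On the ring side, C6-N3 is half changed at 69% of that stretch, and N2-C7 is half changed at 69% of that stretch. At the transition state itself, C7-C5 and C6-C9 are about equally far along at the transition state, and N2-C7 and C6-N3 are about equally far along at the transition state. The path runs in two stages through a single transition state, with no minimum between them.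

Once more C6 and C7 are the atoms to look at, each between a new partner, C9 or C5, and a ring nitrogen, N3 or N2. How long are C6-C9, C7-C5, C6-N3 and N2-C7 at the close of that stretch? 100% into the stretch of the path in which the bonds change, the electronic energy at B3LYP-D3(BJ)/def2-SVP in the gas phase stands at 74.3 kcal/mol below the complex of the two partners; C6-C9 is 1.42 Å long (bond order 1.32), C7-C5 is 1.41 Å long (1.28), C6-N3 is 2.27 Å long (0.09), N2-C7 is 2.34 Å long (0.09). The path goes on beyond the point at 100% of that stretch: the energy there is still 31.5 kcal/mol above the minimum at the product end of the path. The step carries a -105.8 kcal/mol reaction energy at B3LYP-D3(BJ)/def2-SVP in the gas phase, in electronic energy, between the minima at the two ends of the path.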